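`O=C(CC[CH2:7][CH:1]1[CH2:2][CH2:5][N:6](S(=O)(=O)Cc2ccccc2)[CH2:4][CH2:3]1)c1ncco1`

On N6 sits a sulfonyl group whose sulfur carries a benzyl group through a methylene. On C1 sits a chain that starts at C7, runs along methylene groups to a ketone, and ends with the ketone carbon bonded directly to an oxazole ring. A student points at this molecule and asks: how much energy does the ring need to move?

`O=C(CC[CH2:7][CH:1]1[CH2:2][CH2:5][N:6](S(=O)(=O)Cc2ccccc2)[CH2:4][CH2:3]1)c1ncco1`

Follow the ring from C1 through C2-C5 to N6, then through C4-C3 back to C1, with N6 across from C1. What happens here is a piperidine ring leaving its chair. All the figures below share a single origin. Energies and geometries were produced by OrbMol v2, which is a neural network potential. Now look at the start. In the chair, C7 on C1 is axial. The path starts from this chair, which need not be the lower one. A chair stands at the start and a twist-boat at the end.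

The forecaster saw only the drawing and the motion, and took as reference the cost of carrying a plain carbocyclic chair over its crest into a twist-boat, a cost that comes mainly from eclipsing ring bonds, together with angle strain. The forecaster reasoned that the withdrawing sulfonyl group left N6 flattened and without an axial hydrogen, with soft torsions about C5-N6 and N6-C4. The forecaster mistakenly took the polarised carbon-nitrogen bonds to be longer than carbon-carbon bonds, when they are in fact shorter; on that view they seemed to eclipse less painfully, and a crest with its flattened section near N6 could exploit that. The forecaster also judged the start to be the less favoured chair, with the chain in gauche contact with axial ring hydrogens, and thought part of that strain would ease on the way up as C7 swung toward a pseudo-equatorial position. The benzyl sulfonyl group and the distant oxazole ketone were taken for spectators, and any folded contact in the flexible chain was thought to add little. The forecaster therefore settled on a barrier somewhat below the carbocyclic value.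

Now the calculation answers the student. Values are gas-phase electronic energy, counted from the starting form. The path crosses a saddle point 3.7 kcal/mol above the start. One initial conformer stands behind the barrier. Set that beside the forecast. For the barrier the forecast stood at 9.0 kcal/mol, 5.3 kcal/mol too high. The geometry along the way tells the rest. The sum of the three bond angles at N6 reads 360° at the saddle point, against about 350° in the chair and about 360° in the twist-boat. The ring's puckering amplitude is 0.57 Å in the chair, 0.60 Å in the transition structure and 0.74 Å in the twist-boat. The potential imitates ωB97M-V/def2-TZVPD. End minus start is 0.8 kcal/mol, too little to call one the lower. The step ends short of the opposite chair, which was not calculated.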